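What does this diazo compound do to this alkyne, bond by bond, and how high is the barrier of the step?

Let us start with the groups in the reaction as drawn: `CC[C:4](C)=[N+:8]=[N-:6].CC(=O)[C:5]#[CH:2]>>CC[C@@:4]1(C)[N:8]=[N:6][C:5](C(C)=O)=[CH:2]1`. As drawn, from left to right, this step is a 1,3-dipolar cycloaddition of a diazo compound to an alkyne.

Take the diazo compound slowly. Its carbon C4 carries a methyl group and an ethyl group and has no hydrogen. C4 is joined by a double bond to N8, which bears the formal positive charge, and N8 is joined by a double bond to the end nitrogen N6, which bears the formal negative charge.

Now look at the alkyne. Its triple bond runs between C2 and C5. C2 is the end of the alkyne and carries one hydrogen. C5 carries the acetyl group, so a carbonyl carbon stands right next to this reacting atom, and the bonds of that group stay as drawn.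

Next, pair up the ends. Two bonds form: C4-C2 joins the diazo carbon to the alkyne carbon with the hydrogen, and N6-C5 joins the end nitrogen to the alkyne carbon with the acetyl group. C4-N8 drops to a single bond. C2-C5 drops to a double bond. N8-N6 is drawn as a double bond on both sides of the arrow. At the saddle point the reacting atoms form a ring of five atoms.

New in the product is a ring that holds no formal charge. C4 now bears four single bonds, to the methyl group, the ethyl group, N8 and C2, and is a stereocentre as drawn.

Counted from the complex of the two partners: electronic energies, gas phase, geometries from B3LYP-D3(BJ)/def2-SVP throughout. Counted from the separated molecules this step's barrier at B3LYP-D3(BJ)/def2-SVP is 1.2 kcal/mol: the two first bind to a complex 7.7 kcal/mol below them, and it is from that complex that the climb to the saddle point starts; so the barriers here count from it. The depth of the complex is no sharp number here: in a double-zeta basis close partners borrow each other's basis functions, and that lowers both the complex and the transition state by a few kcal/mol against the separated molecules. -0.4 kcal/mol: by so much this step's barrier moves from B3LYP-D3(BJ)/def2-SVP, 8.9 kcal/mol, to B3LYP-D3(BJ)/def2-TZVP, 8.5 kcal/mol. For that change the class's median is +0.8 kcal/mol over 248 steps computed alike; eight of ten lie between -0.1 kcal/mol and +1.7 kcal/mol; this step lies under the lower end of that span. Add the class's median to a barrier at B3LYP-D3(BJ)/def2-SVP: in eight of ten or more of these steps the sum lay within 0.9 kcal/mol of the barrier at B3LYP-D3(BJ)/def2-TZVP; on a next step of the class allow for as much. For this step the sum is 9.7 kcal/mol and the barrier at B3LYP-D3(BJ)/def2-TZVP 8.5 kcal/mol: 1.2 kcal/mol apart, outside the allowance; with nothing added the two barriers lie 0.4 kcal/mol apart; this step is itself among the 248 steps counted.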